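Exam question: starting from the drawn structures of `c1ccc([CH:5]=[N+:4]=[N-:1])cc1.FC(F)(F)C[C:9]#[CH:7]>>FC(F)(F)C[C:9]1=[CH:7][N:1]=[N:4][C@@H:5]1c1ccccc1`, trace this step along its path, and say where its transition state lies and how high its barrier is.

The answer opens with the two reactants as drawn. In `c1ccc([CH:5]=[N+:4]=[N-:1])cc1` the carbon C5 carries one hydrogen and a phenyl ring, and it is doubly bonded to N4. N4 bears the formal positive charge and is doubly bonded to the terminal N1, which bears the formal negative charge. In `FC(F)(F)C[C:9]#[CH:7]` the triple bond joins C7, which carries one hydrogen, to C9, which carries a methylene group, and that methylene group bears the trifluoromethyl group.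

As drawn, from left to right, this step is a 1,3-dipolar cycloaddition of a diazo compound to an alkyne.

Now the product, `FC(F)(F)C[C:9]1=[CH:7][N:1]=[N:4][C@@H:5]1c1ccccc1`. Two bonds form: C5-C9 and N1-C7. They close a ring of five atoms, running through C5, N4, N1, C7 and C9 and back to C5. In this ring C5-N4 drops to a single bond, and C9-C7 is drawn as a double bond. C5 keeps its hydrogen and its phenyl ring and is now a stereocentre. C9 keeps its methylene group, and C7 keeps its hydrogen. The formal charges on N4 and N1 are gone from the drawing, and N1 and N4 are joined by a double bond on both sides of the arrow.

The drawing gives the bonds; the energies along the way come from the calculation. For the energies that come next, energies are given in electronic energy at B3LYP-D3(BJ)/def2-SVP in the gas phase and a barrier is counted from the complex of the two partners, unless something else is named. Likewise, by bond order is meant the Wiberg bond order in the IAO basis.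

The atoms to watch are the pair C5 and C9 and the pair N1 and C7. At 4% of the stretch of the path in which the bonds change, the electronic energy at B3LYP-D3(BJ)/def2-SVP in the gas phase is 11.3 kcal/mol above the complex of the two partners, with C5-C9 at 2.62 Å (bond order 0.06), N1-C7 at 2.53 Å (0.07).

Where on this path does the transition state lie? The transition state lies at 33% of the stretch of the path in which the bonds change.

How far have the two forming bonds come there? The two forming bonds have made 27% of their change in bond order at the transition state, on average: by that measure (under 40% early, over 60% late) it is early; where it lies on the way, in per cent of the stretch, is another measure.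

How high is the barrier? The calculation finds a barrier that comes to 18.9 kcal/mol in electronic energy above the complex of the two partners at B3LYP-D3(BJ)/def2-SVP in the gas phase, next to a barrier that comes to 21.8 kcal/mol in electronic energy above the complex of the two partners at ωB97M-V/def2-TZVP//B3LYP-D3(BJ)/def2-SVP in the gas phase.

The path has a single stage.

Now read C5-C9 and N1-C7 once more. At 99% of the stretch of the path in which the bonds change, the electronic energy at B3LYP-D3(BJ)/def2-SVP in the gas phase is 36.1 kcal/mol below the complex of the two partners, with C5-C9 at 1.56 Å (bond order 0.96), N1-C7 at 1.54 Å (1.02). The path goes on beyond the point at 99% of that stretch: the energy there is still 7.0 kcal/mol above the minimum at the product end of the path. For the step as drawn, the calculation gives a reaction energy that comes to -43.1 kcal/mol in electronic energy between the minima at the two ends of the path at B3LYP-D3(BJ)/def2-SVP in the gas phase.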